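At the reactant end of the path stands `O=C1[O:1][CH2:9][C@@H:3]1[OH:7]`, a four-membered lactone with the carbonyl carbon, O1, C9 and C3 as its ring atoms. C9 is a methylene carbon bonded to the ring oxygen O1, and C3, bonded to C9 and to the carbonyl carbon, bears one hydrogen and the hydroxyl oxygen O7. The reaction as drawn is `O=C1[O:1][CH2:9][C@@H:3]1[OH:7]>>O=C1[O:1][C@@H:3]1[CH2:9][OH:7]`. Its other end, `O=C1[O:1][C@@H:3]1[CH2:9][OH:7]`, has a three-membered ring made of the carbonyl carbon, O1 and C3, and O7 now belongs to a hydroxymethyl group on C3, with C9 as the carbon of that group.

Reading the two structures against each other gives the list of changes. O7-C9 forms and C3-O1 forms; C9-O1 breaks and O7-C3 breaks. Two bonds form and two break, all among the atoms O1, C3, O7 and C9, and the transition state holds these reacting atoms in a ring of four atoms. C3 and C9 remain bonded to each other in both structures, O1 stays on the carbonyl carbon, and the carbonyl group itself stands outside the list. In words, the ring oxygen and the hydroxyl oxygen trade carbons.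

Three questions arise from that list. How high does the path climb to bring this exchange about? Where along the path does the transition state lie? And do the four bonds change together or one after the other?

Energies are given in electronic energy at B3LYP-D3(BJ)/def2-SVP in the gas phase, unless something else is named, and a barrier is counted from the minimum at the reactant end of the path. Throughout, the bond orders are of Wiberg's kind, in the IAO basis.

Following the path from the reactant end, the place to look at is its summit, where the four distances among O1, C3, O7 and C9 say how the exchange stands. At 47% of the stretch of the path in which the bonds change the electronic energy at B3LYP-D3(BJ)/def2-SVP in the gas phase is 71.0 kcal/mol above the minimum at the reactant end of the path, with O7-C9 at 1.83 Å (bond order 0.54), C3-O1 at 2.22 Å (0.09), C9-O1 at 2.56 Å (0.18), O7-C3 at 1.51 Å (0.78). The transition state lies at 47% of the stretch of the path in which the bonds change, and judged by how far the bond changes have come, the transition state is central. The climb to that summit comes out as a barrier in electronic energy above the minimum at the reactant end of the path at B3LYP-D3(BJ)/def2-SVP in the gas phase that comes to 71.0 kcal/mol. A second calculation gives a barrier in electronic energy above the minimum at the reactant end of the path at ωB97M-V/def2-TZVP//B3LYP-D3(BJ)/def2-SVP in the gas phase that comes to 71.7 kcal/mol.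

Which of the four bonds has come furthest at the saddle point? C9-O1 is further along than O7-C9 at the transition state, at the transition state, O7-C3 is less advanced than O7-C9, and O7-C3 is further along than C3-O1 at the transition state.

That leaves the sequence of the changes over the whole stretch. Along the path the bonds change in one stage. For the oxygen O7, along the path O7-C9 changes before O7-C3; for the oxygen O1, along the path C9-O1 changes before C3-O1. Seen from the pair that breaks, along the path O7-C3 lags behind C9-O1; seen from the pair that forms, along the path C3-O1 lags behind O7-C9.

The next place to look at lies toward the far side of the stretch, with the attention on C3 and O1 and on O7 and its two carbons. At 97% of the stretch of the path in which the bonds change the electronic energy at B3LYP-D3(BJ)/def2-SVP in the gas phase is 35.5 kcal/mol above the minimum at the reactant end of the path, with O7-C9 at 1.43 Å (bond order 0.95), C3-O1 at 1.81 Å (0.71), C9-O1 at 2.77 Å (0.02), O7-C3 at 2.16 Å (0.10). At 97% of that stretch the path is not yet at its end: the energy there lies 16.1 kcal/mol above the minimum at the product end of the path. The calculation gives a reaction energy in electronic energy between the minima at the two ends of the path at B3LYP-D3(BJ)/def2-SVP in the gas phase that comes to 19.4 kcal/mol.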